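`c1ccc(O/[CH:8]=[CH:5]/[O:7][CH2:6][C:2]#[CH:3])cc1>>c1ccc(O[C@@H:8]([CH:3]=[C:2]=[CH2:6])[CH:5]=[O:7])cc1`

`Brc1ccc(/[CH:8]=[CH:5]/[O:7][CH2:6][C:2]#[CH:3])cc1>>Brc1ccc([C@H:8]([CH:3]=[C:2]=[CH2:6])[CH:5]=[O:7])cc1`

The pair shown is made of two reactions of a single class: from left to right as drawn, a propargyl Claisen-type [3,3]-sigmatropic rearrangement to an allene each time.

The two reactions differ in one group, the one on C8: the phenoxy member has a phenoxy group there, joined through its oxygen, and the 4-bromophenyl member has a 4-bromophenyl ring, joined through a ring carbon. On the left-hand side of each reaction stands an open chain. C8 is double-bonded to C5, C5 carries O7, O7 carries the methylene carbon C6, and C6 is joined to C2, which is triple-bonded to the end carbon C3. On the right-hand side stands an isomer with an aldehyde and an allene on C8. The new bond is C8-C3, and O7-C6 is gone. C5-O7 rises to a double bond, and so does C6-C2. C8-C5 drops to a single bond, and C2-C3 changes from triple to double. The changed group sits directly on an atom whose bonds change, on both sides: on the left on the alkene carbon C8, on the right on the same carbon, now holding the new bond to C3. In the 4-bromophenyl member, the bromine stands on the ring carbon opposite the one attached to C8.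

Structures are not part of the comparison: reactants and products are those of B3LYP-D3(BJ)/def2-SVP, and so are the harmonic frequencies; a reaction energy is, for both members, the difference between the reactant and the product, each at its lowest located minimum, left-hand side subtracted from right-hand side; two reaction energies within 1.0 kcal/mol of each other are too close to call; otherwise the more negative one is named as the lower; neither the level nor the medium changes: each number is a reaction energy at B3LYP-D3(BJ)/def2-SVP in the gas phase; in the free energies the temperature is 298.15 K and each molecule is an ideal gas at 1 atm.

For the reaction energy in electronic energy the calculation returns -25.3 kcal/mol for the phenoxy member and -19.5 kcal/mol for the 4-bromophenyl member, so that the phenoxy member lies 5.8 kcal/mol lower.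

In free energy the phenoxy member shows a reaction energy of -26.4 kcal/mol, the 4-bromophenyl member one of -20.7 kcal/mol; the two differ by 5.7 kcal/mol, with the phenoxy member the lower.

Run the 4-bromophenyl member's reaction forwards and the phenoxy member's backwards, on paper: the energy of that exchange is the 4-bromophenyl member's reaction energy less the phenoxy member's.

As the kind of energy changes, the phenoxy member's reaction energy shifts by -1.1 kcal/mol, the 4-bromophenyl member's by -1.2 kcal/mol: the difference goes from +5.8 kcal/mol to +5.7 kcal/mol, a change of 0.1 kcal/mol.

For this class the count runs over 79 pairs, which draw on 54 reactions: by size, reaction energies shift by 1.2 kcal/mol in the median and differences change by 0.9 kcal/mol; eight in ten differences change by no more than 1.5 kcal/mol; for the 69 pairs that can be ranked in electronic energy, the ranking in free energy is the same in 67, reversed in none and too close to call in 2; this pair is part of that count.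

If the pair is a new one of this class, the difference in electronic energy is kept as the estimate in free energy, with 1.5 kcal/mol either way covering eight cases out of ten; the ranking is kept in 67 of 69 ranked pairs; the 0.9 kcal/mol of a difference compares with 1.2 kcal/mol for a reaction energy on its own: larger, though not double; whether the harmonic treatment is right in itself, these counts do not say.

For this pair the rule is off by 0.1 kcal/mol, a miss within the 1.5 kcal/mol that covers eight pairs in ten; the ranking is the same both times: the phenoxy member lies lower in electronic energy and in free energy.

How often such an estimate holds was counted on some computed cases of the class; for further cases it may hold less often.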